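`O=c1o[cH:7][c:6](-c2ccccc2)[cH:5][cH:8]1.Cl[C:3]#[CH:1]>>O=C1O[C@H:7]2[C:6](c3ccccc3)=[CH:5][C@@H:8]1[C:3](Cl)=[CH:1]2`

`O=c1o[cH:7][c:6](-c2ccccc2)[cH:5][cH:8]1.FC(F)(F)[C:3]#[CH:1]>>O=C1O[C@@H:7]2[C:6](c3ccccc3)=[CH:5][C@H:8]1[C:3](C(F)(F)F)=[CH:1]2`

As drawn, from left to right, either reaction is a Diels-Alder reaction of a 2-pyrone with an alkyne.

The chloro member and the trifluoromethyl member start from the same pyrone, a six-membered ring with one ring oxygen and a carbonyl group beside it. A phenyl group sits on C6. The ring carbon C7 is bonded to the ring oxygen, and C8 is bonded to the carbonyl carbon; these two ends of the diene are the atoms that react. The partner in each case is a terminal alkyne, with a hydrogen on C1 and the changed group on C3.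

In both reactions two bonds form: C8-C3 and C7-C1. No bond is drawn as breaking. C6-C7 drops to a single bond, C8-C5 drops to a single bond, C5-C6 rises to a double bond, and C3-C1, a triple bond in the alkyne, is a double bond in the product.

The one group that differs stands on C3: a chlorine atom in the chloro member, a trifluoromethyl group in the trifluoromethyl member. It sits directly on a reacting atom, C3, one end of the new C8-C3 bond.

Each product is a bridged bicycle with C7 and C8 as bridgeheads, joined by three two-atom bridges: the ring oxygen with the carbonyl carbon, C6-C5 carrying the phenyl group, and C3-C1 carrying the changed group.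

Which barrier is the lower is said only for gaps over 1.0 kcal/mol; the two barriers have one kind of zero: the separated molecules; the barriers are told in electronic energy, in the gas phase; one set of geometries, from B3LYP-D3(BJ)/def2-SVP, serves both levels.

The chloro member's barrier stands at 26.8 kcal/mol and the trifluoromethyl member's at 24.1 kcal/mol at B3LYP/def2-SVP; between the two lies a gap of 2.7 kcal/mol, the trifluoromethyl member being the lower.

At B3LYP-D3(BJ)/def2-SVP the barrier is 18.1 kcal/mol for the chloro member and 14.9 kcal/mol for the trifluoromethyl member, a gap of 3.2 kcal/mol with the trifluoromethyl member as the lower.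

The chloro member's barrier moves by -8.7 kcal/mol from B3LYP/def2-SVP to B3LYP-D3(BJ)/def2-SVP, the trifluoromethyl member's by -9.2 kcal/mol; the gap, the trifluoromethyl member's barrier less the chloro member's, goes from -2.7 kcal/mol to -3.2 kcal/mol: a move of 0.5 kcal/mol.

Taking the counted pairs of the class together, 533 pairs of 315 reactions, barriers move by 9.3 kcal/mol in the median, gaps by 0.9 kcal/mol, each taken without its sign; in eight of ten pairs the gap moves by 2.0 kcal/mol at most; where the gap is called at B3LYP/def2-SVP, in 329 pairs, the order holds at B3LYP-D3(BJ)/def2-SVP in 238, turns in 6 and is too close to call in 85; this pair is one of those counted.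

If a further pair of this class is in question, carry the gap over from B3LYP/def2-SVP to B3LYP-D3(BJ)/def2-SVP unchanged and allow 2.0 kcal/mol, which covers eight cases of ten; the barriers themselves move at least twice as far: 9.3 kcal/mol in the median against 0.9 kcal/mol; these numbers leave aside how near either level comes to the truth.

With 0.5 kcal/mol, the move of this pair's gap lies within the 2.0 kcal/mol that eight of ten keep; the pair's order holds: the trifluoromethyl member has the lower barrier at B3LYP/def2-SVP and at B3LYP-D3(BJ)/def2-SVP.

How often such an estimate holds was counted on some computed cases of the class; for further cases it may hold less often.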